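The forecaster thought at once of a four-centre exchange. What can be read from the drawing alone? The reactant `O=[C:9](O)[C@@H:8](O)[C@H:5](O)[O:6]O` carries its hydroperoxy oxygen O6 on C5, next to C8, which bears the carboxyl carbon C9. The products are `O/[CH:5]=[CH:8]/O` and `O=[C:9](O)[O:6]O`. C9-O6 forms, C8-C9 breaks, C5-O6 breaks, and C5-C8 rises to a double bond. The reacting atoms C9, C8, C5 and O6 form a ring of four atoms at the transition state.

The forecaster reasoned that a ring this small would give the orbitals poor overlap, so that the barrier should be very high. It thought that the substituents would soften this. The carboxyl carbon was expected to take up the incoming oxygen in the manner of an addition, with the carbonyl group buffering the charge. The hydroxyl group on C5 was expected to push electron density into the new double bond as the peroxide oxygen departs, and that on C8 should steady the developing enediol. The forecaster concluded that the barrier would lie below the worst four-centre cases. On geometry, the forecaster pictured a breaking carbon-carbon bond stretched beyond its normal length, and it expected the forming carbon-oxygen bond to be still long. The forecaster judged that the bonds traded should balance in energy, so that the saddle point would sit midway.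

What has to be known before any of this can be weighed? The geometry of the saddle point comes before anything else. How close has O6 come to the carboxyl carbon? The optimised structure has a C9-O6 distance of 1.53 Å at the transition state, to be set beside a C9-O6 distance of 1.34 Å at the product end of the path. On this contact, the blind forecast of 1.95 Å for C9-O6 at the transition state came out 0.42 Å too long.

How stretched is the carbon-carbon bond that must go? It starts from a C8-C9 distance of 1.53 Å at the reactant end of the path, and the saddle point shows a C8-C9 distance of 1.71 Å at the transition state. The forecast of 2.10 Å for C8-C9 came out 0.39 Å too long.

And the third bond of the ring, on which nothing was staked? In the calculation there is a C5-O6 distance of 1.43 Å at the reactant end of the path, against a C5-O6 distance of 2.29 Å at the transition state.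

What does the climb cost? A convention is needed here: what follows is electronic energy at ωB97M-V/def2-TZVP on geometries from B3LYP-D3(BJ)/def2-SVP in the gas phase wherever nothing else is named, with each barrier counted from the minimum at the reactant end of the path. The calculation finds a barrier in electronic energy above the minimum at the reactant end of the path at ωB97M-V/def2-TZVP//B3LYP-D3(BJ)/def2-SVP in the gas phase that comes to 53.3 kcal/mol. For that height, the blind forecast of 58.0 kcal/mol for the barrier in electronic energy above the minimum at the reactant end of the path at ωB97M-V/def2-TZVP//B3LYP-D3(BJ)/def2-SVP in the gas phase came out 4.7 kcal/mol too high. The far side of the path is described by a reaction energy of 15.2 kcal/mol in electronic energy between the minima at the two ends of the path at ωB97M-V/def2-TZVP//B3LYP-D3(BJ)/def2-SVP in the gas phase. At this level the step between those minima runs uphill, whereas the forecaster had expected the bonds traded to balance in energy.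

Lengths alone do not tell how far each bond has travelled. For that a measure of bonding is required: the bond orders are of Wiberg's kind, in the IAO basis and the charges are IAO charges, at B3LYP-D3(BJ)/def2-SVP. By that measure C9-O6 has made 67% of its change in bond order at the transition state, while C8-C9 has made 29% of its change in bond order. For the departing oxygen, C5-O6 has made 87% of its change in bond order. As to sequence, along the path C9-O6 changes before C8-C9, and along the path C8-C9 lags behind C5-O6. Along the path the bonds change in one stage. On average the three forming and breaking bonds stand at 61% of their change in bond order at the transition state. Where, then, does the saddle point stand between the two ends? On its place, the blind forecast that the transition state would be central does not hold: the saddle point is late.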